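`Cl[c:5]1o[cH:1][cH:9][cH:7]1.FC(F)C[CH:6]=[O:8]`

Two bonds to make here, C5-C6 and C1-O8, in `Cl[c:5]1o[cH:1][cH:9][cH:7]1.FC(F)C[CH:6]=[O:8]>>FC(F)C[C@H:6]1[C@:5]2(Cl)O[C@@H:1]([CH:9]=[CH:7]2)[O:8]1`. Nothing is drawn as breaking outright. In the five-membered ring, C5-C7 drops to a single bond, C9-C1 drops to a single bond, and C7-C9 rises to a double bond. On the other partner, C6-O8 drops to a single bond. C5 and C1 are the two ring carbons next to the ring oxygen, so those are the two ends that pick up the new partner. The chlorine stays on C5, and in the product the ring oxygen bridges C5 and C1.

As drawn, from left to right, this step is a hetero-Diels-Alder reaction of a diene with a heterodienophile.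

Note to self on the structures: the saddle point and the minima on both sides were optimised at B3LYP-D3(BJ)/def2-SVP in the gas phase, and every other level here is a single point on those structures. At the saddle point the reacting atoms form a ring of six atoms, and the shape is endo. Open questions: how high is this saddle point, what does the reaction energy come to, and how far do these numbers differ from level to level?

Unless something else is named, barriers are counted from the separated molecules and given in electronic energy, in the gas phase, at B3LYP-D3(BJ)/def2-SVP.

Start with the level of the geometry, where the calculation gives a 19.9 kcal/mol barrier at B3LYP-D3(BJ)/def2-SVP in the gas phase, in electronic energy, above the separated molecules. For the two sides of the reaction, the same level has a 1.5 kcal/mol reaction energy at B3LYP-D3(BJ)/def2-SVP in the gas phase, in electronic energy, between the separate, relaxed molecules of the two sides.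

Swapping the basis set comes next. The single point on the saddle point yields a 19.0 kcal/mol barrier at B3LYP-D3(BJ)/6-31G(d)//B3LYP-D3(BJ)/def2-SVP in the gas phase, in electronic energy, above the separated molecules. The two sides of the reaction come to a -0.8 kcal/mol reaction energy at B3LYP-D3(BJ)/6-31G(d)//B3LYP-D3(BJ)/def2-SVP in the gas phase, in electronic energy, between the separate, relaxed molecules of the two sides. From B3LYP-D3(BJ)/def2-SVP to B3LYP-D3(BJ)/6-31G(d)//B3LYP-D3(BJ)/def2-SVP the barrier, counted from the separated molecules, moves by 0.9 kcal/mol: the two values count as about the same; both barriers are in electronic energy in the gas phase.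

The remaining entry in these notes is a further single point on the same structures. For the saddle point, that entry is a 26.8 kcal/mol barrier at B3LYP/6-31G(d)//B3LYP-D3(BJ)/def2-SVP in the gas phase, in electronic energy, above the separated molecules. The two sides of the reaction are separated by a 6.5 kcal/mol reaction energy at B3LYP/6-31G(d)//B3LYP-D3(BJ)/def2-SVP in the gas phase, in electronic energy, between the separate, relaxed molecules of the two sides. From B3LYP-D3(BJ)/def2-SVP to B3LYP/6-31G(d)//B3LYP-D3(BJ)/def2-SVP the barrier, counted from the separated molecules, rises by 6.9 kcal/mol; both barriers are in electronic energy in the gas phase.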